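Which bonds have to be made and which broken when these two molecules react: `C=CC[N+:3](=[CH2:6])[O-:8].C[Si](C)(C)[C:5]#[CH:2]>>C=CC[N:3]1[CH2:6][C:5]([Si](C)(C)C)=[CH:2][O:8]1`?

As drawn, from left to right, this step is a 1,3-dipolar cycloaddition of a nitrone to an alkyne.

Two bonds have to be made: C6-C5 and O8-C2. No pair of atoms bonded on the left is apart on the right. C6-N3 drops to a single bond, and C5-C2 is a triple bond on the left and a double bond on the right.

Take the left side molecule by molecule. The nitrone has no net charge, but it bears formal charges: plus on N3, minus on O8. N3 carries an allyl group and is double-bonded to C6, a methylene end with two hydrogens. The alkyne has a trimethylsilyl group on C5 and one hydrogen on C2.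

The right side is a single molecule with a ring of five atoms: N3, C6, C5, C2 and O8 in that order, closed by the bond from O8 to N3. In that ring the carbon bearing the trimethylsilyl group, C5, is bonded to the methylene carbon C6, and the carbon bearing the hydrogen, C2, is bonded to O8. N3 has three single bonds, and neither N3 nor O8 bears a formal charge.

Both levels are run on one set of geometries, from B3LYP-D3(BJ)/def2-SVP; each reaction energy is taken between the separate, relaxed molecules of the two sides; electronic energies in the gas phase are used throughout. At B3LYP/def2-SVP this step's reaction energy is -38.5 kcal/mol; at B3LYP-D3(BJ)/def2-SVP it is -47.3 kcal/mol; that is a shift of -8.8 kcal/mol. For this class (416 counted steps), the median shift is -6.9 kcal/mol, with eight of ten between -8.7 kcal/mol and -5.4 kcal/mol; among those counted, this step lies under that span. As to a further step of the class, the estimate of the reaction energy at B3LYP-D3(BJ)/def2-SVP is the value at B3LYP/def2-SVP less 6.9 kcal/mol, usually to within 1.8 kcal/mol, that span's farthest reach from its median; what the margin covers is the shift's spread among the counted steps, not the error of either level. Applied to this step, the rule turns -38.5 kcal/mol into -45.4 kcal/mol (less 6.9 kcal/mol); the value computed at B3LYP-D3(BJ)/def2-SVP is -47.3 kcal/mol, 1.9 kcal/mol away, outside the margin.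

How often such an estimate holds was counted on some computed cases of the class; for further cases it may hold less often.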